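At the reactant end of the path stands `CCO/[CH:6]=[CH:1]/[CH2:7][O:5][C:8](C)=[CH2:9]`, with every bond as drawn. An ethoxy group sits on C6, which is doubly bonded to C1. C1 carries the methylene C7, and C7 is tied through the ether oxygen O5 to C8. C8 bears a methyl group and a double bond to the terminal methylene C9.

What must happen to reach `CCO[C@H:6]([CH2:9][C:8](C)=[O:5])[CH:1]=[CH2:7]`? C9-C6 forms and O5-C7 breaks. Around them, C8-O5 rises to a double bond, the ketone of the product, and C7-C1 rises to a double bond, the new vinyl group. C9-C8 drops to a single bond, and so does C1-C6. The whole reaction is `CCO/[CH:6]=[CH:1]/[CH2:7][O:5][C:8](C)=[CH2:9]>>CCO[C@H:6]([CH2:9][C:8](C)=[O:5])[CH:1]=[CH2:7]`.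

What shape do the reacting atoms take at the transition state? C6, C1, C7, O5, C8 and C9 form a ring of six atoms, and the calculation has it as a boat.

Three questions remain open. Where on the path does the transition state lie? How high is it? Do the forming and the breaking bond change together or one after the other?

Two conventions are needed to follow the path. For the energies, the level is B3LYP-D3(BJ)/def2-SVP in the gas phase and the energies are given in electronic energy, unless something else is named; a barrier is counted from the minimum at the reactant end of the path. For the bonding, charges are IAO charges and bond orders are Wiberg bond orders in the IAO basis.

Where do the two ends C9 and C6 stand near the start of the stretch, and how is the ether bond at C7 there? In the calculation, at 3% of the stretch of the path in which the bonds change the electronic energy at B3LYP-D3(BJ)/def2-SVP in the gas phase is 14.5 kcal/mol above the minimum at the reactant end of the path, with C9-C6 at 2.74 Å (bond order 0.03), O5-C7 at 1.53 Å (0.84).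

The next thing to look at is the top of the profile. Where is it? According to the computed path, the transition state lies at 42% of the stretch of the path in which the bonds change.

How high is that top? The climb comes out as a 27.9 kcal/mol barrier in electronic energy above the minimum at the reactant end of the path at B3LYP-D3(BJ)/def2-SVP in the gas phase. A second treatment of the same geometries yields a 33.7 kcal/mol barrier in electronic energy above the minimum at the reactant end of the path at ωB97M-V/def2-TZVP//B3LYP-D3(BJ)/def2-SVP in the gas phase.

Beyond the saddle point the two bonds to watch are the same pair: the gap between C9 and C6 and the separation of O5 from C7. What do they look like on the product side of the top? There, at 51% of the stretch of the path in which the bonds change the electronic energy at B3LYP-D3(BJ)/def2-SVP in the gas phase is 27.0 kcal/mol above the minimum at the reactant end of the path, with C9-C6 at 2.33 Å (bond order 0.38), O5-C7 at 2.18 Å (0.21).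

The remaining question is that of sequence. Do the two events in the ring of six atoms share one moment, or does one of them go ahead of the other? As for the sequence, along the path O5-C7 changes before C9-C6.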